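`C/[N:1]=[N+:4](\C)[N-:9]C(=O)C(F)(F)F.C1CC1[CH:6]=[CH2:7]`

Let us start with what sits on each atom that will react. N1 carries a methyl group and is double-bonded to N4. N4 carries a second methyl group and the formal positive charge. N9 carries the formal negative charge and the trifluoroacetyl group. On the alkene, C6 bears the cyclopropyl group and C7 is a bare methylene end. On the board we have `C/[N:1]=[N+:4](\C)[N-:9]C(=O)C(F)(F)F.C1CC1[CH:6]=[CH2:7]>>C[N:1]1[N:4](C)[N:9](C(=O)C(F)(F)F)[C@H:6](C2CC2)[CH2:7]1`.

The step drawn here, read from left to right, is a 1,3-dipolar cycloaddition of an azimine to an alkene.

Reading the two sides, we see that N1-C7 forms and N9-C6 forms, and a ring of five atoms closes. N1-N4 drops to a single bond, and C7-C6 drops to a single bond. The saddle point we discuss is the endo one, with cyclopropyl as the reference group.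

How high should the climb be? The forecaster reasoned that the dipole was not highly stabilised and that its central nitrogen was cationic. It expected a moderate distortion on the way to the transition state. It judged the alkene to be unactivated. The forecaster inferred the height of the barrier from these points.

And how much energy should the step release? The forecaster reasoned that two pi bonds would become two sigma bonds and that a ring would form. It thought that the dipole would give up its stabilisation and that the trifluoroacetyl amide would keep its conjugation. It concluded that the step would be exothermic.

Now we can put energies on the board. What follows is electronic energy at ωB97M-V/def2-TZVP on geometries from B3LYP-D3(BJ)/def2-SVP in the gas phase wherever nothing else is named, with each barrier counted from the separated molecules. For the height of the saddle point, the calculation arrives at an 11.1 kcal/mol barrier in electronic energy above the separated molecules at ωB97M-V/def2-TZVP//B3LYP-D3(BJ)/def2-SVP in the gas phase. On the height of the barrier, the blind forecast of 16.5 kcal/mol for the barrier in electronic energy above the separated molecules at ωB97M-V/def2-TZVP//B3LYP-D3(BJ)/def2-SVP in the gas phase lies 5.4 kcal/mol over the calculated value.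

Next we ask where the count starts. The two molecules also form a complex, and that minimum can serve as the zero. Taking the complex as the zero, the same saddle point carries a 17.1 kcal/mol barrier in electronic energy above the complex of the two partners at ωB97M-V/def2-TZVP//B3LYP-D3(BJ)/def2-SVP in the gas phase. Staying with the two zeros, counted from the complex of the two partners the barrier in electronic energy at B3LYP-D3(BJ)/def2-SVP in the gas phase is 8.7 kcal/mol higher than counted from the separated molecules. One caution: in a basis of this size each partner borrows the other's basis functions once the two are close, which lowers the complex and the transition state by a few kcal/mol against the separated molecules (basis-set superposition).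

Now we turn to the method, and every structure stays where it stands. The barrier in electronic energy above the separated molecules in the gas phase, always with the saddle point and the minima on both sides as optimised at B3LYP-D3(BJ)/def2-SVP, comes to 4.0 kcal/mol at B3LYP-D3(BJ)/def2-SVP, 13.8 kcal/mol at B3LYP/6-31G(d), 10.3 kcal/mol at B3LYP-D3(BJ)/def2-TZVP, 9.3 kcal/mol at M06-2X/6-311+G(d,p) and 11.1 kcal/mol at ωB97M-V/def2-TZVP. We write the differences down one at a time. Set against B3LYP-D3(BJ)/def2-SVP, B3LYP/6-31G(d)//B3LYP-D3(BJ)/def2-SVP raises the barrier, counted from the separated molecules, by 9.8 kcal/mol, both in electronic energy in the gas phase. Then, set against B3LYP-D3(BJ)/def2-SVP, B3LYP-D3(BJ)/def2-TZVP//B3LYP-D3(BJ)/def2-SVP raises the barrier, counted from the separated molecules, by 6.2 kcal/mol, both in electronic energy in the gas phase. The third line on the board: set against B3LYP-D3(BJ)/def2-SVP, M06-2X/6-311+G(d,p)//B3LYP-D3(BJ)/def2-SVP raises the barrier, counted from the separated molecules, by 5.3 kcal/mol, both in electronic energy in the gas phase.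

That leaves the question of where the step leads. The path ends with a reaction energy in electronic energy between the minima at the two ends of the path at B3LYP-D3(BJ)/def2-SVP in the gas phase that comes to -34.9 kcal/mol. The calculation adds a reaction energy in electronic energy between the minima at the two ends of the path at ωB97M-V/def2-TZVP//B3LYP-D3(BJ)/def2-SVP in the gas phase that comes to -38.8 kcal/mol. The two sides also show a reaction energy in electronic energy between the separate, relaxed molecules of the two sides at ωB97M-V/def2-TZVP//B3LYP-D3(BJ)/def2-SVP in the gas phase that comes to -46.4 kcal/mol. The blind forecast of -31.0 kcal/mol for the reaction energy in electronic energy between the separate, relaxed molecules of the two sides at ωB97M-V/def2-TZVP//B3LYP-D3(BJ)/def2-SVP in the gas phase lies 15.4 kcal/mol over the calculated value.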